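Which bonds have to be made and broken between the labelled atoms of this step, `C[CH:1]=[O:3].[H]/N=[C:9](\C)[NH2:8]>>[H]/N=[C:9](\C)[O:3][C@@H:1](C)[NH2:8]`? By its class are meant the steps of two public data sets, computed anew, that share its pattern of bonds formed, broken and changed in order between the same elements.

What are the two molecules? The aldehyde `C[CH:1]=[O:3]` is acetaldehyde: its carbonyl carbon C1 bears a methyl group and a hydrogen and is double-bonded to O3. The second molecule, `[H]/N=[C:9](\C)[NH2:8]`, is acetamidine: its central carbon C9 bears a methyl group, the amino nitrogen N8 with two hydrogens, and a doubly bonded nitrogen that carries one hydrogen. Both molecules are neutral as drawn, and neither holds a ring.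

What changes between the labelled atoms? Two bonds form: N8-C1 and C9-O3. One bond breaks: C9-N8. C1-O3 drops to a single bond. N8 leaves C9 for C1, with its two hydrogens still on it. The hydrogen on C1, both methyl groups and the doubly bonded nitrogen with its hydrogen appear in none of these changes.

Which atoms make up the reacting core? N8, C1, O3 and C9 are the reacting atoms, and at the saddle point they form a ring of four atoms.

What is new in the product? In `[H]/N=[C:9](\C)[O:3][C@@H:1](C)[NH2:8]`, C1 bears the amino group N8, O3, a methyl group and a hydrogen, and it is drawn as a stereocentre with one configuration. C9 bears O3 in place of N8, and O3 now links C1 and C9 through two single bonds. Every atom of the two molecules stands in this one product, and nothing is released.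

Gas phase, electronic energies, barriers from the separated molecules; the geometries come from B3LYP-D3(BJ)/def2-SVP.

At M06-2X/def2-TZVP this step's barrier is 41.5 kcal/mol, at ωB97M-V/def2-TZVP 41.4 kcal/mol: a move by -0.1 kcal/mol.

The 121 steps of its class computed alike show -1.0 kcal/mol in the median for that change, eight of ten between -2.4 kcal/mol and -0.1 kcal/mol: this step lies at the upper edge of that span.

The barrier at M06-2X/def2-TZVP with the class's median added came within 1.4 kcal/mol of the barrier at ωB97M-V/def2-TZVP in eight of ten or more of these steps: allow for as much on a next step of the class.

For this step the sum is 40.5 kcal/mol and the barrier at ωB97M-V/def2-TZVP 41.4 kcal/mol: 0.9 kcal/mol apart, within the allowance; without the median added the miss is 0.1 kcal/mol; this step is itself among the 121 steps counted.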